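`C[C:1]([O:6][C@@H:9](c1ccco1)[CH:2]=[CH2:4])=[CH2:7]>>C[C:1](=[O:6])[CH2:7][CH2:4]/[CH:2]=[CH:9]\c1ccco1`

`CNC(=O)[C@@H:9]([CH:2]=[CH2:4])[O:6][C:1](C)=[CH2:7]>>CNC(=O)/[CH:9]=[CH:2]\[CH2:4][CH2:7][C:1](C)=[O:6]`

The two reactions drawn here belong to one class: read from left to right, each is a Claisen-type [3,3]-sigmatropic rearrangement of an allyl vinyl or allyl aryl ether, sulfide or amine.

A single change separates the two reactants: the group on C9. In the 2-furyl member, C9 carries a furan ring, attached through the ring carbon next to the ring oxygen. In the methylcarbamoyl member, C9 carries the carbonyl carbon of an amide whose nitrogen bears one methyl group and one hydrogen. The remainder of the two ethers is identical. O6 links C9 to C1; C1 bears a methyl group and is double-bonded to the methylene carbon C7, while C9 also bears the vinyl unit of C2 and C4. In both reactions C7-C4 forms and O6-C9 breaks, within a ring of six reacting atoms: C1, O6, C9, C2, C4 and C7. C1-O6 rises to a double bond, C9-C2 rises to a double bond, C7-C1 drops to a single bond and C2-C4 drops to a single bond. The varied group is bonded directly to a reacting atom, C9, which loses its bond to O6. Each product is a methyl ketone whose chain runs through C7 and C4 to the cis double bond between C2 and C9, with the furan ring or the amide group on C9.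

Either member's barrier starts from the reactant at its lowest located minimum; no lower barrier is named where the two lie within 1.0 kcal/mol; the numbers compared are electronic energies at B3LYP-D3(BJ)/def2-SVP; the geometries come from the gas phase for both media.

In the gas phase the calculation gives 21.8 kcal/mol for the 2-furyl member and 26.9 kcal/mol for the methylcarbamoyl member: the 2-furyl member has the lower one, by 5.1 kcal/mol.

The barriers in a conductor-like polarizable continuum model of acetonitrile are 20.2 kcal/mol for the 2-furyl member and 26.4 kcal/mol for the methylcarbamoyl member, a gap of 6.2 kcal/mol with the 2-furyl member as the lower.

Going from the gas phase to the conductor-like model of acetonitrile, the barrier of the 2-furyl member moves by -1.6 kcal/mol, that of the methylcarbamoyl member by -0.5 kcal/mol; with its sign, as the methylcarbamoyl member's barrier less the 2-furyl member's, the gap reads +5.1 kcal/mol and then +6.2 kcal/mol: a move of 1.1 kcal/mol.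

With 1,479 pairs of 1,517 reactions of this class counted, a single barrier moves by a median of 1.3 kcal/mol, the gap of a pair by a median of 0.4 kcal/mol, signs left aside; eight of ten gaps keep within 1.0 kcal/mol; 855 of the pairs have a gap that is called in the gas phase: in the conductor-like model of acetonitrile the order is kept in 730 of these, turned round in 1 and too close to call in 124; this pair is one of those counted.

With a further pair of the class in view, the gap in the conductor-like model of acetonitrile is estimated as the gap in the gas phase, plus or minus 1.0 kcal/mol in eight cases of ten; against a gap's 0.4 kcal/mol, a barrier's own median move is 1.3 kcal/mol: twice as much or more; these numbers are on the change of medium alone, not on how true the continuum model is.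

This pair's own move of the gap, 1.1 kcal/mol, lies beyond the 1.0 kcal/mol of eight in ten; and the order stands: the lower barrier is the 2-furyl member's in the gas phase and in the conductor-like model of acetonitrile.

How often such an estimate holds was counted on some computed cases of the class; for further cases it may hold less often.

On the same geometries the more reliable ωB97M-V/def2-TZVP gives gas-phase barriers of 30.6 kcal/mol for the 2-furyl member and 33.7 kcal/mol for the methylcarbamoyl member.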